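In `CCC[S:9][O:8][CH2:1][C:2]#[C:6]C>>CCC[S@@:9]([C:6](C)=[C:2]=[CH2:1])=[O:8]`, the bond to make is C6-S9 and the bond to break is C1-O8.

The step drawn here, read from left to right, is a [2,3]-sigmatropic rearrangement of a propargylic sulfenate to an allenyl sulfoxide.

What is the molecule on the left? It is an open chain, the sulfenate: S9 is singly bonded to O8, O8 to the methylene carbon C1, and C1 to the alkyne carbon C2, whose triple bond runs to C6.

What is the molecule on the right? It is the allenyl sulfoxide, also an open chain. C2-C1 rises to a double bond, and C6-C2 is now a double bond in place of the triple bond, which leaves C2 double-bonded to both neighbours. O8-S9 rises to a double bond.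

What stands at the reacting atoms? C1 carries two hydrogens, C6 a methyl group and S9 a propyl group. On the right, S9 is drawn as a stereocentre with a defined configuration.

Reaction energies are differences between the reactant and the product, each at its lowest located minimum; the energies are electronic, in the gas phase; one set of geometries, optimised at B3LYP-D3(BJ)/def2-SVP, serves both levels.

This step's reaction energy reads 5.1 kcal/mol at B3LYP-D3(BJ)/def2-SVP and -6.5 kcal/mol at B3LYP-D3(BJ)/def2-TZVP: the reaction energy shifts by -11.6 kcal/mol; so the reaction energy changes sign with the level.

Within the class, over 89 counted steps, shifts run from -12.8 kcal/mol to -11.3 kcal/mol in eight cases of ten, with a median of -11.8 kcal/mol; among those counted, this step lies inside that span.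

For a further step in this class, the class's rule gives its reaction energy at B3LYP-D3(BJ)/def2-TZVP as the one at B3LYP-D3(BJ)/def2-SVP less 11.8 kcal/mol; the margin is 1.0 kcal/mol (how far the span above reaches from its median); the margin is on the shift between the two levels alone, not on how accurate either level is.

On this step: 5.1 kcal/mol less 11.8 kcal/mol gives -6.7 kcal/mol, where B3LYP-D3(BJ)/def2-TZVP gives -6.5 kcal/mol; 0.2 kcal/mol apart, inside the margin.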